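`C[N:2](O)[CH2:7][NH:8][C:5](N)=O`

N2-C5 forms, N8-C5 breaks and C7-N2 breaks, and you read that off this reaction: `C[N:2](O)[CH2:7][NH:8][C:5](N)=O>>[NH:8]=[CH2:7].C[N:2](O)[C:5](N)=O`. In this step, as in every member of its class, a carbon-nitrogen bond forms, two carbon-nitrogen bonds break and a carbon-nitrogen single bond becomes a double bond; the members are steps that start from one molecule, all from a public data set and recomputed here. In the steps of one class the same bonds change and the same ones share an atom; the members have at most 10 non-hydrogen atoms.

What do you have at the start? The reactant `C[N:2](O)[CH2:7][NH:8][C:5](N)=O` is a urea with a substituted chain on one of its nitrogens. Its carbonyl carbon C5 bears the oxygen, an unsubstituted amino group and N8. N8 carries one hydrogen and links C5 to the methylene carbon C7. C7 in turn is bonded to N2, and N2 bears a methyl group and a hydroxyl group. Which atoms react? Four of them, N2, C7, N8 and C5, and at the saddle point they form a ring of four atoms. Take N2 now: it is the nitrogen that changes partner, as C7-N2 breaks and N2-C5 forms. And N8? N8-C5 breaks and C7-N8 rises to a double bond. What do you get? You get two molecules: methanimine `[CH2:7]=[NH:8]`, with C7 and N8 joined by the new double bond, and `C[N:2](O)[C:5](N)=O`, a urea in which C5 now bears N2 in place of N8.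

One level throughout, B3LYP-D3(BJ)/def2-SVP, geometries and harmonic frequencies included; 298.15 K, an ideal gas at 1 atm; in this class one molecule passes through the saddle point; each barrier is taken from the minimum at the reactant end of the path. A Gibbs free energy of activation adds to the electronic barrier the changes in zero-point energy, thermal enthalpy and, times minus the temperature, entropy. In free energy the barrier of this step reads 59.5 kcal/mol, in electronic energy 61.1 kcal/mol: they differ by the correction, -1.6 kcal/mol. 156 steps counted for the class: a median correction of -1.9 kcal/mol, four in five between -3.6 kcal/mol and -0.6 kcal/mol; this step's correction lies inside that range. The rule to carry over: electronic barrier less 1.9 kcal/mol gives the barrier in free energy, within 1.7 kcal/mol for at least four in five counted steps. 61.1 kcal/mol less 1.9 kcal/mol leaves 59.2 kcal/mol; computed: 59.5 kcal/mol; the gap, 0.3 kcal/mol, lies inside the margin.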